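I begin with what the forecaster had. It could see the structures, the bonds that change, the level and the medium. It could see no number from the calculation. So I read the drawing first, the same way. The step is `COC[C@@:4]1(C)[C:3](=O)[CH:8]=[C:2]1C>>COC/[C:4](C)=[C:2](\C)[CH:8]=[C:3]=O`. As drawn, from left to right, this step is an electrocyclic ring opening of a cyclobutenone to a vinylketene.

The drawn reactant has a four-membered ring. Its atoms are C2, C3, C4 and C8. C3 carries the carbonyl oxygen. C4 carries a methyl group and a methoxymethyl group. C2 carries a methyl group, and C8 carries one hydrogen. The ring double bond joins C2 and C8. The drawn product has no ring at all. It is an open chain, and C3 now sits between C8 and the oxygen.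

I go through the bonds one at a time. C3-C4 breaks. C3-C8 rises to a double bond. C2-C4 rises to a double bond. C8-C2 drops to a single bond. That settles the bookkeeping, and three questions remain: the barrier, the length of the breaking bond, and the position of the saddle point.

Now the forecast. The forecaster reasoned that the carbonyl at C3 would make the opening easier than in a ring without it. It argued that C3 was already partway to a ketene. It reasoned that the two alkyl groups on C4 should lower the barrier somewhat. It expected the methyl group on C2 to help the forming double bond as well. The forecaster concluded that the barrier should sit a bit below that of a bare ring of this kind.

For the saddle point, the forecaster expected C3-C4 to be clearly stretched. It thought that the energy released on opening should pull the saddle point toward the reactant. It reasoned too that the twisting of the ring should be only partly done there. The forecaster concluded that the transition state would be central.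

Now I turn to the calculation, and to the energy. Energies are given in electronic energy at ωB97M-V/def2-TZVP//B3LYP-D3(BJ)/def2-SVP in the gas phase, unless something else is named, and a barrier is counted from the reactant at its lowest located minimum. What do the surroundings do to the climb? Going from the gas phase to the SMD (solvation model based on density) continuum model of acetonitrile at B3LYP-D3(BJ)/def2-SVP, in electronic energy, raises the barrier, counted from the reactant at its lowest located minimum, by 1.9 kcal/mol. Going from the gas phase to the SMD (solvation model based on density) continuum model of toluene at B3LYP-D3(BJ)/def2-SVP, in electronic energy, raises the barrier, counted from the reactant at its lowest located minimum, by 1.2 kcal/mol. How high is the climb across the methods? Keeping the structures of the saddle point and of the minima on both sides as B3LYP-D3(BJ)/def2-SVP gave them, the barrier in electronic energy above the reactant at its lowest located minimum in the gas phase is 29.0 kcal/mol at B3LYP-D3(BJ)/def2-SVP, 28.7 kcal/mol at B3LYP-D3(BJ)/6-31G(d), 31.9 kcal/mol at PBE0-D3(BJ)/def2-SVP, 30.9 kcal/mol at PBE0-D3(BJ)/def2-TZVP and 32.7 kcal/mol at ωB97M-V/def2-TZVP. The blind forecast of 29.0 kcal/mol for the barrier in electronic energy above the reactant at its lowest located minimum at ωB97M-V/def2-TZVP//B3LYP-D3(BJ)/def2-SVP in the gas phase came out 3.7 kcal/mol too low.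

How do the two sides of the step compare? Between them stands a reaction energy in electronic energy between the separate, relaxed molecules of the two sides at ωB97M-V/def2-TZVP//B3LYP-D3(BJ)/def2-SVP in the gas phase that comes to 3.9 kcal/mol. At this level the opening is uphill, so the forecaster's guess that it would release energy does not hold.

Next comes the breaking bond itself. The optimised ring has C3-C4 measuring 1.57 Å at the reactant end of the path. At the top of the climb I find C3-C4 measuring 2.15 Å at the transition state. The forecast of 2.12 Å for C3-C4 came out 0.03 Å too short, which counts as a hit.

That leaves the position of the saddle point, and for that I need bond orders and charges. Bond orders are Wiberg bond orders in the IAO basis and charges are IAO charges, at B3LYP-D3(BJ)/def2-SVP. I look at the two atoms of the breaking bond. For C3 I have a charge of 0.36 e on C3 at the reactant end of the path and then a charge of 0.39 e on C3 at the transition state. For C4 I have a charge of -0.03 e on C4 at the reactant end of the path and then a charge of -0.09 e on C4 at the transition state.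

Now the bonds at the saddle point. The breaking bond shows a bond order of 0.38 for C3-C4. The other three bonds show a bond order of 1.38 for C3-C8, a bond order of 1.30 for C2-C4 and a bond order of 1.35 for C8-C2. C3-C4 stands at 61% of its change in bond order. Along the path the bonds change in one stage. On the position of the saddle point: the blind forecast that the transition state would be central does not hold: this is a late transition state.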